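How do I follow this step bond by bond, and how high is its barrier?

Let's start at the reactant end of the path, with the molecule as it is drawn, `COC[C@@H:1](C(C)C)[C:7](=O)[N:4]=[N+:6]=[N-:3]`. Take the atoms in turn. C1 carries a hydrogen, a methoxymethyl group, an isopropyl group and the carbonyl carbon C7. C7 holds its oxygen and is joined by a single bond to N4. From there runs a chain of three nitrogens, N4, N6 and N3, with a formal plus charge on N6 and a formal minus charge on N3.

Now the whole step as drawn: `COC[C@@H:1](C(C)C)[C:7](=O)[N:4]=[N+:6]=[N-:3]>>COC[C@@H:1](C(C)C)[N:4]=[C:7]=O.[N:6]#[N:3]`. The step drawn here, read from left to right, is a Curtius rearrangement.

Compare the two sides and the list of changes can be read straight off. C1-N4 forms, a new bond between atoms that stand two bonds apart in the reactant. C1-C7 breaks. N4-N6 breaks, and N6 and N3 leave as a separate molecule. C7-N4 rises to a double bond, and N6-N3 rises to a triple bond. So one bond forms, two break, and two gain order.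

That leaves three things open. How high is the climb? Where on the path does the transition state stand? And do these bonds change together or one after the other? The path itself answers them, so we walk along it.

For the numbers ahead, barriers are counted from the minimum at the reactant end of the path; unless something else is named they are given in electronic energy, in the gas phase, at B3LYP-D3(BJ)/def2-SVP. Likewise, charges are IAO charges and bond orders are Wiberg bond orders in the IAO basis.

Keep your eye on three bonds: C1-N4, C1-C7 and N4-N6. In the calculation, 3% into the stretch of the path in which the bonds change, the electronic energy at B3LYP-D3(BJ)/def2-SVP in the gas phase stands at 16.2 kcal/mol above the minimum at the reactant end of the path; C1-N4 is 2.37 Å long (bond order 0.02), C1-C7 is 1.54 Å long (0.93), N4-N6 is 1.43 Å long (1.18).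

Next look at the top of the climb. The climb comes out as a 33.2 kcal/mol barrier in electronic energy above the minimum at the reactant end of the path at B3LYP-D3(BJ)/def2-SVP in the gas phase. A second calculation gives a 25.7 kcal/mol barrier in electronic energy above the minimum at the reactant end of the path at ωB97M-V/def2-TZVP//B3LYP-D3(BJ)/def2-SVP in the gas phase.

Where does that top stand on the path? The transition state lies at 23% of the stretch of the path in which the bonds change, and judged by how far the bond changes have come, the transition state is early. And how do the bonds stand relative to each other there? At the transition state, C1-N4 is less advanced than N4-N6, and at the transition state, N4-N6 is further along than C1-C7.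

Now the question of sequence over the whole path. Do the bonds move together or one after the other? Along the path the bonds change in one stage. Along the path N4-N6 changes before C1-N4, and along the path C1-C7 lags behind N4-N6. Each bond also has its own midpoint on the path, and these are worth setting side by side. N4-N6 reaches half of its change at 16% of the stretch of the path in which the bonds change, C1-C7 reaches half of its change at 45% of that stretch, and C1-N4 reaches half of its change at 53% of that stretch.

Now go to the closing part of the stretch and look at the same three bonds once more. The path now shows that 99% into the stretch of the path in which the bonds change, the electronic energy at B3LYP-D3(BJ)/def2-SVP in the gas phase stands at 25.3 kcal/mol below the minimum at the reactant end of the path; C1-N4 is 1.51 Å long (bond order 0.88), C1-C7 is 2.12 Å long (0.06), N4-N6 is 2.76 Å long (0.01).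

The point at 99% of that stretch is not the path's end: its energy stands 22.1 kcal/mol above the minimum at the product end of the path. The calculation gives a reaction energy of -47.4 kcal/mol in electronic energy between the minima at the two ends of the path at B3LYP-D3(BJ)/def2-SVP in the gas phase. On the same geometries the more reliable ωB97M-V/def2-TZVP gives this step a reaction energy of -55.0 kcal/mol.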